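Student: What does it take to run `N[c:2]1[c:6]([CH3:5])[o:8][cH:9][cH:1]1>>N/[C:2]([CH:6]=[CH2:5])=[CH:1]/[CH:9]=[O:8]`, and in what sequence do the bonds change?

Tutor: Let us read the drawn reactant atom by atom. Its ring has five atoms, one of them an oxygen. O8 is joined to C6 and to C9. C6 carries the methyl group, whose carbon is C5, and H5 is one of the hydrogens on C5. C2, the ring neighbour of C6, carries the amino group, while C1 and C9 each carry a hydrogen. Now compare the open chain on the right. C6-H5 forms, and C5-H5 and C6-O8 break. C5-C6 rises to a double bond, and so do C9-O8 and C2-C1, while C2-C6 and C1-C9 drop to single bonds. C5 is now a methylene end, and O8 is a carbonyl oxygen on C9.

What would one guess from the drawing alone? The forecaster reasoned that the ring itself would have to pay the whole cost. It expected a strong carbon-oxygen bond to break and a hydrogen to pass awkwardly between two adjacent carbons. The forecaster argued that the amino group on C2 would help only somewhat. The forecaster reasoned that the carbon-oxygen bond should stretch and weaken first, and that H5 would slide across from C5 only afterwards. The forecaster concluded that the transition state would be late since most of the ring opening would come before H5 was committed. It expected a path in two stages: ring opening, then hydrogen migration.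

Now we can follow the calculation along the path. Unless something else is named, an energy here is an electronic energy at B3LYP-D3(BJ)/def2-SVP in the gas phase, and a barrier is counted from the minimum at the reactant end of the path. By bond order is meant the Wiberg bond order in the IAO basis.

Look at H5 and its two carbons, C5 and C6: at 23% of the stretch of the path in which the bonds change the electronic energy at B3LYP-D3(BJ)/def2-SVP in the gas phase is 78.8 kcal/mol above the minimum at the reactant end of the path, with C6-H5 at 1.23 Å (bond order 0.50), C5-H5 at 1.46 Å (0.39), C6-O8 at 1.44 Å (0.92).

Where does the transition state lie? The transition state comes at 29% of the stretch of the path in which the bonds change. The blind forecast that the transition state would be late does not hold: judged by how far the bond changes have come at the transition state, 54% on average (under 40% early, over 60% late), the transition state is central; the per cent of the stretch says where it lies on the way, which is another measure.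

How high is that saddle point? The climb comes out as a barrier of 84.3 kcal/mol in electronic energy above the minimum at the reactant end of the path at ωB97M-V/def2-TZVP//B3LYP-D3(BJ)/def2-SVP in the gas phase. Beside it stands a barrier of 80.6 kcal/mol in electronic energy above the minimum at the reactant end of the path at B3LYP-D3(BJ)/def2-SVP in the gas phase. On the height, the blind forecast of 62.0 kcal/mol for the barrier in electronic energy above the minimum at the reactant end of the path at B3LYP-D3(BJ)/def2-SVP in the gas phase was 18.6 kcal/mol too low.

Do the bonds change together or one after the other? Along the path C5-H5 changes before C6-O8. C5-H5 is half changed at 20% of the stretch of the path in which the bonds change, and C6-O8 is half changed at 58% of that stretch. As to the sequence, the blind forecast that C6-O8 would change before C6-H5 along the path does not hold: along the path C6-O8 lags behind C6-H5. The forecast that the path would run in two stages does not hold: the path has a single stage.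

Turn now to O8 and its bond to C6: at 96% of the stretch of the path in which the bonds change the electronic energy at B3LYP-D3(BJ)/def2-SVP in the gas phase is 35.1 kcal/mol above the minimum at the reactant end of the path, with C6-H5 at 1.10 Å (bond order 0.91), C5-H5 at 2.08 Å (0.01), C6-O8 at 1.95 Å (0.19).

The point at 96% of that stretch is not the path's end: its energy stands 27.1 kcal/mol above the minimum at the product end of the path. The step carries an 8.0 kcal/mol reaction energy in electronic energy between the minima at the two ends of the path at B3LYP-D3(BJ)/def2-SVP in the gas phase.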